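What can we say about this barrier before anything is computed for this molecule? Let us start with what is on the whiteboard. The reactant is `[H]/[N:9]=[N:7]/N(C)[O:4][C:2](N)=O`. We read a chain: N9, which bears a hydrogen, is doubly bonded to N7, N7 is bonded to a nitrogen that carries a methyl group, that nitrogen is bonded to O4, and O4 is bonded to C2, the carbon of a carbamoyl group. The product is `[H]/[N:9]=[N+:7](/N(C)[O-:4])[C:2](N)=O`. Here C2 sits on N7, which now has a formal positive charge, and O4 stays behind on the methylated nitrogen with a formal negative charge. The bookkeeping is brief: C2-O4 breaks and C2-N7 forms. The carbamoyl group moves from oxygen to nitrogen across the atom that lies between them, and the reacting atoms form a ring of four atoms at the transition state.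

Now we look for relatives. What do the members share?

The members of the class share this much: C2-N7 forms, C2-O4 breaks, and N7-N9 changes its bond order, from one reactant molecule, in the RGD1 data set, computed anew at B3LYP-D3(BJ)/def2-SVP. Nothing else is shared by rule. The numbers of the class are counted over the 32 reactions of this class from the RGD1 data set that we have computed anew, each with a path of our own that joins its two ends.

Before we write an energy next to that, we fix the convention: energies are given in electronic energy at ωB97M-V/def2-TZVP//B3LYP-D3(BJ)/def2-SVP in the gas phase, unless something else is named, and a barrier is counted from the minimum at the reactant end of the path. How high do these relatives sit? Over that set we find a median barrier of the class of 52.5 kcal/mol in electronic energy above the minimum at the reactant end of the path. That is our anchor: it is a median, and it is not this reaction's barrier. Toward the bottom of the spread the count gives a 10th-percentile barrier of the class of 42.2 kcal/mol. On the thermodynamic side the set has a median reaction energy of the class of 21.4 kcal/mol in electronic energy.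

What does the card then say for our molecule, and how does that number fare? Here is the outcome: the class card's estimate of 52.6 kcal/mol for the barrier in electronic energy above the minimum at the reactant end of the path at ωB97M-V/def2-TZVP//B3LYP-D3(BJ)/def2-SVP in the gas phase, made without this reaction, came out 4.9 kcal/mol too high. How good is such an estimate when we test it across the set? That test yields a mean absolute error of 7.2 kcal/mol for the card's own estimate of the barrier in electronic energy (the median of the other members), each member left out in turn.

Now the molecule's own energies. The calculation finds a barrier of 47.7 kcal/mol in electronic energy above the minimum at the reactant end of the path at ωB97M-V/def2-TZVP//B3LYP-D3(BJ)/def2-SVP in the gas phase. From end to end of the path we have a reaction energy of 30.3 kcal/mol in electronic energy between the minima at the two ends of the path at ωB97M-V/def2-TZVP//B3LYP-D3(BJ)/def2-SVP in the gas phase. Where along the path does the top lie? In the computed path the saddle point is late.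

Finally the geometry of the four-atom ring. How stretched are the two reacting bonds among the relatives? For the forming bond the set shows a median C2-N7 length of 1.66 Å at the transition states of the class and a 90th-percentile C2-N7 length of 1.98 Å. For the breaking bond it shows a 10th-percentile C2-O4 length of 1.65 Å. Turning to our case, the class card's estimate of 1.61 Å for C2-N7 at the transition state, made without this reaction, came out 0.18 Å too short. Likewise, the class card's estimate of 1.71 Å for C2-O4 at the transition state, made without this reaction, came out 0.20 Å too short. The optimised saddle point itself has lengths of 1.79 Å for C2-N7 and 1.91 Å for C2-O4 at the transition state. Which of the two bonds has come further there? A word on the yardstick: by bond order is meant the Wiberg bond order in the IAO basis, at B3LYP-D3(BJ)/def2-SVP. On that yardstick, C2-O4 and C2-N7 are about equally far along at the transition state.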